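`N#CC[C@@:9]1([Br:4])[N:1]=[N:5]1>>N#CC[C:9][Br:4].[N:1]#[N:5]`

`CC(=O)C[C@:9]1([Br:4])[N:1]=[N:5]1>>CC(=O)C[C:9][Br:4].[N:1]#[N:5]`

Read from left to right, both reactions drawn here are of one class: each is a loss of dinitrogen from a diazirine to a carbene.

Same in both: the ring, its bromine and the methylene link. Each reactant is a diazirine, a three-membered ring of one carbon and two nitrogens, the nitrogens joined by a double bond. In both, the ring carbon C9 bears Br4 and a methylene group, and the ring nitrogens are N1 and N5. Two bonds break, C9-N1 and C9-N5; none forms. N1 and N5 stay joined and leave as dinitrogen. Br4 stays on C9, now the carbene carbon, with the methylene group still attached. The one change: the cyano member has a cyano group on that methylene carbon, the acetyl member an acetyl group. That group sits further off, on neither C9 nor a ring nitrogen, with the methylene carbon between it and C9. The products are dinitrogen and a carbene that keeps the member's own group.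

Every barrier below is computed at B3LYP-D3(BJ)/def2-SVP in the gas phase; at 1.0 kcal/mol or less a gap counts as too close to call; for either member a barrier is the height above the reactant at its lowest located minimum; no structure is optimised anew for the other kind of energy: geometries and harmonic frequencies are those of B3LYP-D3(BJ)/def2-SVP; a zero-point-corrected energy holds the electronic energy and the zero-point energy of the harmonic vibrations.

In electronic energy the barrier is 33.7 kcal/mol for the cyano member and 35.0 kcal/mol for the acetyl member; between the two lies a gap of 1.3 kcal/mol, the cyano member being the lower.

The barriers in the zero-point-corrected energy are 31.4 kcal/mol for the cyano member and 32.5 kcal/mol for the acetyl member, a gap of 1.1 kcal/mol with the cyano member as the lower.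

From electronic energy to the zero-point-corrected energy the cyano member's barrier moves by -2.3 kcal/mol and the acetyl member's by -2.5 kcal/mol; the gap between the two, counted as the acetyl member's barrier less the cyano member's, changes from +1.3 kcal/mol to +1.1 kcal/mol, by 0.2 kcal/mol.

Across 102 counted pairs of 78 reactions in this class, the sizes of the moves have these medians: 2.3 kcal/mol for a barrier, 0.1 kcal/mol for a gap; for eight of ten gaps the move is 0.2 kcal/mol or less; where the gap is called in electronic energy, in 60 pairs, the order holds in the zero-point-corrected energy in 58, turns in none and is too close to call in 2; this pair is one of those counted.

If a further pair of this class is in question, the gap in electronic energy carries over to the zero-point-corrected energy as it is, within 0.2 kcal/mol in eight cases of ten; against a gap's 0.1 kcal/mol, a barrier's own median move is 2.3 kcal/mol: twice as much or more; how true the harmonic treatment is lies outside these numbers.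

This pair's own move of the gap, 0.2 kcal/mol, lies within the 0.2 kcal/mol of eight in ten; and the order stands: the lower barrier is the cyano member's in electronic energy and in the zero-point-corrected energy.

How often such an estimate holds was counted on some computed cases of the class; for further cases it may hold less often.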